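Bonds to make and break in `C/[CH:9]=[CH:7]/[CH:4]=[CH:8]\[C:3](C)=[C:1]=O>>C[C@H:9]1[CH:7]=[CH:4][CH:8]=[C:3](C)[C:1]1=O`, by atom label: C1-C9 forms, and nothing has to be cut outright. As drawn, from left to right, this step is a six-electron ring closure of a dienylketene to a cyclohexa-2,4-dienone. The reactant is an open chain with the ketene carbon C1 at one end and C9 at the other. The product is a six-membered ring ketone, closed by C1-C9, with C1 as its carbonyl carbon. Three double bonds are gone: C1-C3 drops to a single bond, C8-C4 drops to a single bond, and C7-C9 drops to a single bond. C3-C8 rises to a double bond, and C4-C7 rises to a double bond. At the new bond, C9 carries a methyl group and a hydrogen, and in the product it is a stereocentre, drawn as a single enantiomer. A second methyl group stands on C3. In the reactant, the double bond between C8 and C4 is drawn cis, with C7 and C3 on one side, and the double bond between C7 and C9 is drawn trans. In this class one molecule becomes another; each reaction energy is the difference between the reactant and the product, each at its lowest located minimum: what the product side has, less what the reactant side has; a single level serves throughout, B3LYP-D3(BJ)/def2-SVP in the gas phase, for geometries and harmonic frequencies too. This step's reaction energy: -28.4 kcal/mol in electronic energy, -26.3 kcal/mol with zero-point energy; the correction is +2.1 kcal/mol. Every vibration keeps some energy even at absolute zero, its zero-point energy; as many molecules leave as entered, and what changes is how stiff the vibrations are. Leaving the class aside and counting all 14,077 computed steps in which one molecule becomes another, none larger than 26 non-hydrogen atoms, around a median of 0.0 kcal/mol, four in five of the corrections lie from -0.9 kcal/mol to +1.8 kcal/mol; for a step whose class is not counted, that gives: the electronic reaction energy as it stands, margin 1.8 kcal/mol. The 127 steps counted for this class have their median correction at +1.8 kcal/mol, and four in five of the corrections lie between +1.6 kcal/mol and +2.3 kcal/mol; the step told here stands inside that range. Knowing the class sharpens the estimate: add 1.8 kcal/mol to the electronic reaction energy of a further step to reach the one with zero-point energy, margin 0.5 kcal/mol, that range's farthest reach from its median; both margins are on the correction between the two kinds of energy, neither on the level's own error. Worked on this step, the rule by the count of molecules keeps -28.4 kcal/mol; computed: -26.3 kcal/mol; 2.1 kcal/mol apart, outside the count's margin of 1.8 kcal/mol. With the class's median instead, -28.4 kcal/mol plus 1.8 kcal/mol makes -26.6 kcal/mol, 0.3 kcal/mol away from the computed -26.3 kcal/mol, inside the class's margin of 0.5 kcal/mol; on this step the class's rule is the closer of the two.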